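The cyclobutyl member: `O=[C:8]=[CH:6]Br.C1CC([CH:7]=[O:5])C1>>O=[C:8]1[C@@H:6](Br)[C@H:7](C2CCC2)[O:5]1`

The 3-(trifluoromethyl)phenyl member: `O=[C:8]=[CH:6]Br.FC(F)(F)c1cccc([CH:7]=[O:5])c1>>O=[C:8]1[C@H:6](Br)[C@@H:7](c2cccc(C(F)(F)F)c2)[O:5]1`

Each of the two reactions drawn here, read from left to right, is a [2+2] cycloaddition of a ketene with a carbonyl compound to a beta-lactone.

The one change between the two structures is the group on C7, the aldehyde carbon. The cyclobutyl member carries a cyclobutyl group there, and the 3-(trifluoromethyl)phenyl member carries a 3-(trifluoromethyl)phenyl group. Either way, the group is attached directly to an atom that gains a bond in the reaction. A cyclobutyl group is a saturated ring of four carbons, joined through one of them. A 3-(trifluoromethyl)phenyl group is a benzene ring joined through one ring carbon, and its trifluoromethyl group stands on the meta position, two ring bonds from the point of attachment.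

The ketene partner is bromoketene in both reactions. C8 is its central carbon, double-bonded to its own oxygen and to C6, and C6 carries the bromine and a hydrogen. The aldehyde brings C7 and its oxygen O5, joined by a double bond. Two bonds form, C6-C7 and C8-O5. C6-C8 drops to a single bond, and C7-O5 drops to a single bond.

Each product is a beta-lactone, with a ring of four atoms: three carbons and one oxygen. Going round it, C8 is bonded to C6, C6 to C7, C7 to O5 and O5 back to C8. C8 keeps its outer oxygen as the lactone carbonyl, C6 keeps the bromine, and C7 keeps the group that differs. Each product is drawn with a defined configuration at C6 and at C7.

The kind of energy and the level stay the same throughout: electronic energy, at B3LYP-D3(BJ)/def2-SVP; which barrier is the lower is said only for gaps over 1.0 kcal/mol; the energies in both media rest on the geometries optimised in the gas phase; both members' barriers are counted from the separated molecules.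

For the cyclobutyl member the barrier in the gas phase is 12.5 kcal/mol, for the 3-(trifluoromethyl)phenyl member it is 11.5 kcal/mol, a gap of 1.0 kcal/mol: too close to call.

The cyclobutyl member comes to a barrier of 11.7 kcal/mol in a conductor-like polarizable continuum model of toluene, the 3-(trifluoromethyl)phenyl member to one of 10.3 kcal/mol: the 3-(trifluoromethyl)phenyl member has the lower one, by 1.4 kcal/mol.

From the gas phase to the conductor-like model of toluene the cyclobutyl member's barrier moves by -0.8 kcal/mol and the 3-(trifluoromethyl)phenyl member's by -1.2 kcal/mol; the 3-(trifluoromethyl)phenyl member's barrier less the cyclobutyl member's makes a gap of -1.0 kcal/mol before the change and of -1.4 kcal/mol after, a move of 0.4 kcal/mol.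

Among 458 counted pairs that 356 reactions of the class form, 0.5 kcal/mol is the median size of a barrier's move and 0.3 kcal/mol that of a gap's; eight of ten gaps move by 0.7 kcal/mol or less; where the gap is called in the gas phase, in 335 pairs, the order holds in the conductor-like model of toluene in 318, turns in none and is too close to call in 17; the count holds this pair too.

Should a further pair of this class come up, the gap in the gas phase stands for the gap in the conductor-like model of toluene, give or take 0.7 kcal/mol in eight cases of ten; a single barrier moves further, though by less than twice as much: 0.5 kcal/mol in the median against 0.3 kcal/mol; these numbers leave aside how near the continuum model comes to the truth.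

This pair's own move of the gap, 0.4 kcal/mol, lies within the 0.7 kcal/mol of eight in ten; and an order that cannot be called in the gas phase is called in the conductor-like model of toluene: the lower barrier is the 3-(trifluoromethyl)phenyl member's.

How often such an estimate holds was counted on some computed cases of the class; for further cases it may hold less often.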